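Student: What happens, bond by bond, in the reaction of this nitrone with this alkyne, and how high is its barrier?

Tutor: Let us take it patiently, starting from the drawing. Here is the reaction: `CC(C)(C)[N+:5](=[CH2:6])[O-:9].FC(F)(F)OC[C:2]#[CH:1]>>CC(C)(C)[N:5]1[CH2:6][C:2](COC(F)(F)F)=[CH:1][O:9]1`. Look at the left side. The partner `CC(C)(C)[N+:5](=[CH2:6])[O-:9]` has a tert-butyl group on N5. N5 carries a formal plus charge and is double-bonded to C6, a methylene end. N5 is also single-bonded to O9, which carries a formal minus charge. The other partner, `FC(F)(F)OC[C:2]#[CH:1]`, has a triple bond between C1 and C2. C1 is the terminal carbon and bears one hydrogen. C2 bears a methylene group, which is bonded to an oxygen carrying the trifluoromethyl group.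

The step drawn here, read from left to right, is a 1,3-dipolar cycloaddition of a nitrone to an alkyne.

Now compare the two sides. The right side holds a five-membered ring. Two bonds must form to close it: C6-C2 and O9-C1. C6-N5 drops to a single bond. C2-C1 is drawn double on the right side, where it was triple on the left. C2 keeps its side chain with the trifluoromethyl group, C1 keeps its hydrogen, and N5 keeps the tert-butyl group.

Those are the facts a drawing can give; the numbers have to come from a calculation. Two conventions go with them. By bond order is meant the Wiberg bond order in the IAO basis, by charge the IAO charge. For the energies, the setting, unless another is named: electronic energy, B3LYP-D3(BJ)/def2-SVP, the gas phase, with a barrier measured from the complex of the two partners.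

Along the path the bonds change in one stage. We walk along that stretch now, watching the atom pairs C6 and C2, and O9 and C1. 26% of the way along the stretch of the path in which the bonds change, the electronic energy at B3LYP-D3(BJ)/def2-SVP in the gas phase lies 14.5 kcal/mol above the complex of the two partners; C6-C2 measures 2.44 Å (bond order 0.15), O9-C1 measures 2.22 Å (0.18).

Where does the transition state lie? The transition state lies at 42% of the stretch of the path in which the bonds change. And how high does it stand? The calculation finds a barrier that comes to 16.8 kcal/mol above the complex of the two partners, in electronic energy at B3LYP-D3(BJ)/def2-SVP in the gas phase. Beside that figure stands a barrier that comes to 19.1 kcal/mol above the complex of the two partners, in electronic energy at ωB97M-V/def2-TZVP//B3LYP-D3(BJ)/def2-SVP in the gas phase.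

How far have the two forming bonds come there? At the transition state the two forming bonds stand, on average, at 31% of their change in bond order; under 40% counts as early and over 60% as late, so it is early; the per cent of the stretch measures something else, the place on the way.

Now look again at C6-C2 and O9-C1, the two new bonds of the ring. 97% of the way along the stretch of the path in which the bonds change, the electronic energy at B3LYP-D3(BJ)/def2-SVP in the gas phase lies 28.5 kcal/mol below the complex of the two partners; C6-C2 measures 1.55 Å (bond order 0.96), O9-C1 measures 1.40 Å (1.03). Note that the point at 97% of that stretch is not the path's end: its energy stands 14.2 kcal/mol above the minimum at the product end of the path. For the whole step, the calculation arrives at a reaction energy of -42.7 kcal/mol between the minima at the two ends of the path, in electronic energy at B3LYP-D3(BJ)/def2-SVP in the gas phase.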